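`[CH2:1]=[NH+:5][CH2-:4].C/[CH:6]=[CH:2]\C1CCCC1`

What happens to the barrier of this five-membered ring closure when the group on C2 of the alkene is changed from cyclopentyl to dimethoxymethyl?

The cyclopentyl member runs as `[CH2:1]=[NH+:5][CH2-:4].C/[CH:6]=[CH:2]\C1CCCC1>>C[C@H:6]1[CH2:1][NH:5][CH2:4][C@H:2]1C1CCCC1`, the dimethoxymethyl member as `[CH2:1]=[NH+:5][CH2-:4].COC(OC)/[CH:2]=[CH:6]\C>>COC(OC)[C@@H:2]1[CH2:4][NH:5][CH2:1][C@@H:6]1C`. Both start from the dipole `[CH2:1]=[NH+:5][CH2-:4]`, with N5 in the middle between the carbons C1 and C4. As drawn, N5 carries a formal positive charge and C4 a formal negative one. The alkene carries a methyl group on C6 and the varied group on C2, the two groups cis to each other.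

Two bonds form, C1-C6 and C4-C2, and the ring of C1, C6, C2, C4 and N5 closes. C1-N5 drops to a single bond, and C6-C2 drops to a single bond. The change sits directly on C2, an atom that gains a bond. The cyclopentyl group joins C2 through a carbon of a saturated ring of five carbons. The dimethoxymethyl group joins C2 through a carbon that bears two methoxy groups.

Three things stay open. Does the barrier differ between the two members, and in which direction? Does C4-C2 stand differently from C1-C6 at the transition state? Does the energy at the end of the step differ?

How high is the barrier in each member? Unless the sentence names something else, read every energy as electronic energy at ωB97M-V/def2-TZVP on geometries from B3LYP-D3(BJ)/def2-SVP in the gas phase and every barrier as measured from the separated molecules. In the calculation, going from the dimethoxymethyl member to the cyclopentyl member raises the barrier in electronic energy above the separated molecules at ωB97M-V/def2-TZVP//B3LYP-D3(BJ)/def2-SVP in the gas phase by 3.2 kcal/mol, from -0.1 kcal/mol to 3.1 kcal/mol.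

What do the two transition states look like? In each member the reacting atoms form a ring of five atoms, and each is endo, with methyl as the reference group. The bond to ask about next is C4-C2, on the carbon that bears the changed group. Its companion is C1-C6, on the carbon with the methyl group. The bond orders are of Wiberg's kind, in the IAO basis, at B3LYP-D3(BJ)/def2-SVP.

How far has C4-C2 come beside C1-C6? At the transition state of the cyclopentyl member, C1-C6 and C4-C2 are about equally far along, and at the transition state of the dimethoxymethyl member, C1-C6 and C4-C2 are about equally far along.

Where on the path do the two saddle points stand? The transition state is early in both members.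

How do the members compare in bond progress and in evenness? The two members are about the same in the mean share of their change in bond order that the two forming bonds have made, the share of its change in bond order that C1-C6 has made, the share of its change in bond order that C4-C2 has made and the synchronicity, all at the transition state.

Where does the step end? For the two ring products, the calculation finds that the reaction energy in electronic energy between the separate, relaxed molecules of the two sides at ωB97M-V/def2-TZVP//B3LYP-D3(BJ)/def2-SVP in the gas phase for the cyclopentyl member, -72.1 kcal/mol, is higher than that for the dimethoxymethyl member, -73.8 kcal/mol.

How do the two barriers compare on the level of the geometries? Computed there, the barrier in electronic energy above the separated molecules at B3LYP-D3(BJ)/def2-SVP in the gas phase for the cyclopentyl member, 0.6 kcal/mol, is higher than that for the dimethoxymethyl member, -2.5 kcal/mol.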